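In `C=[C:2]=[CH:7][CH:1]=[O:8]>>C=[C:2]1[O:8][CH:1]=[CH:7]1` the bond to be made is C2-O8, and the bonds whose order has to change are C7-C2, C1-C7 and C1-O8. The steps classed with this one are steps that start from one molecule, taken from a public data set and computed anew; they share one pattern of bonds with it: a carbon-oxygen bond forms, a carbon-carbon single bond becomes a double bond, a carbon-carbon double bond becomes a single bond and a carbon-oxygen double bond becomes a single bond. For the class it counts which bonds change and which of them share an atom, nothing else in the molecule; no member has more than 9 non-hydrogen atoms. The reactant is an aldehyde whose carbon C1 bears one hydrogen and is joined to C7 of an allene. C7 also bears one hydrogen and is doubly bonded to C2, the central allene carbon. C2 carries a further double bond, to a methylene end, and bears no hydrogen. O8 is the aldehyde oxygen, doubly bonded to C1, and the open chain places it at one end of the reacting stretch O8, C1, C7, C2. C2-O8 forms, joining the central allene carbon to the aldehyde oxygen. C7-C2 drops to a single bond, C1-C7 rises to a double bond, and C1-O8 drops to a single bond. At the saddle point the reacting atoms form a ring of four atoms. The product holds a new ring of four atoms, three carbons and one oxygen: O8 now links C1 and C2, C1 and C7 each bear one hydrogen on the new double bond, and C2 bears the methylene as an exocyclic double bond. On geometries from B3LYP-D3(BJ)/def2-SVP throughout: electronic energies in the gas phase, with barriers from the minimum at the reactant end of the path. The barrier of this step: 42.0 kcal/mol at M06-2X/def2-TZVP; 39.8 kcal/mol at ωB97M-V/def2-TZVP; the move, -2.2 kcal/mol. Eight of ten of the 123 steps of its class computed alike show a move between -3.0 kcal/mol and -2.0 kcal/mol, with a median of -2.5 kcal/mol: this step lies inside that span. For a next step of this class computed alike: add the class's median to the barrier at M06-2X/def2-TZVP and allow for 0.5 kcal/mol: in eight of ten or more of these steps the sum lay that near the barrier at ωB97M-V/def2-TZVP. Left as it stands, this step's 42.0 kcal/mol at M06-2X/def2-TZVP lies 2.2 kcal/mol from its barrier at ωB97M-V/def2-TZVP; with the median added the sum reads 39.5 kcal/mol and misses by 0.3 kcal/mol: within the allowance. This step is itself among the 123 steps counted.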